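`C[SiH:9](C)[CH2:6][C:3](c1ccc(F)cc1)=[O:5]`

Si9-O5 has to be made and Si9-C6 has to be broken in `C[SiH:9](C)[CH2:6][C:3](c1ccc(F)cc1)=[O:5]>>C[SiH:9](C)[O:5][C:3](c1ccc(F)cc1)=[CH2:6]`. As drawn, from left to right, this step is a 1,3-shift of a silyl group from carbon to oxygen. On the left stands a ketone. Its carbonyl carbon, C3, carries a benzene ring with a fluorine para to C3, is double-bonded to O5, and is joined by a single bond to the methylene carbon C6. C6 is bonded in turn to Si9, which carries two methyl groups and one hydrogen, a dimethylsilyl group. Read from silicon, the chain in the ketone runs Si9, C6, C3, O5, and O5 has C3 as its one partner. On the right stands a silyl enol ether, and here the chain runs C6, C3, O5, Si9. Si9 passes from C6 to O5. C3-O5 drops to a single bond, and O5 becomes the link between C3 and Si9, with silicon bearing its two methyl groups and its hydrogen at that end of the molecule. C6-C3 rises to a double bond. C6 is the methylene end of that alkene, and C3 is its other carbon, the one bearing the fluorinated ring and O5.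

Reaction energies are differences between the reactant and the product, each at its lowest located minimum; the energies are electronic, in the gas phase; one set of geometries, optimised at B3LYP-D3(BJ)/def2-SVP, serves both levels. For this step the calculation gives a reaction energy of -6.1 kcal/mol at B3LYP-D3(BJ)/def2-SVP and of -8.4 kcal/mol at B3LYP-D3(BJ)/def2-TZVP, a shift of -2.3 kcal/mol. In this class, with 203 steps counted, the same change of level shifts the reaction energy by -2.5 kcal/mol in the median, by -3.3 kcal/mol to -1.8 kcal/mol in eight of ten; this step is among those counted and lies inside that span. For a further step of this class, the estimate of the reaction energy at B3LYP-D3(BJ)/def2-TZVP is the value at B3LYP-D3(BJ)/def2-SVP less 2.5 kcal/mol; 0.8 kcal/mol is the margin, as far as that span reaches from the median; the margin tells how well the one level can stand in for the other in this class, not how accurate either is. Applied to this step, the rule turns -6.1 kcal/mol into -8.6 kcal/mol (less 2.5 kcal/mol), against -8.4 kcal/mol at B3LYP-D3(BJ)/def2-TZVP; the two values lie 0.2 kcal/mol apart, inside the margin.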